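`CCC(=O)[C@H:4]1[CH2:5][C:2](C(F)(F)F)=[N:8]1>>CCC(=O)/[CH:4]=[N:8]/[C:2](C(F)(F)F)=[CH2:5]`

`O=[N+]([O-])c1ccc([C@@H:4]2[CH2:5][C:2](C(F)(F)F)=[N:8]2)cc1>>O=[N+]([O-])c1ccc(/[CH:4]=[N:8]/[C:2](C(F)(F)F)=[CH2:5])cc1`

Taken from left to right as drawn, the one reaction is a four-electron ring opening of a 1-azetine and so is the other.

One group separates the two structures: C4 carries a propanoyl group in the propanoyl member and a 4-nitrophenyl group in the 4-nitrophenyl member. The left-hand side of each reaction is a four-membered ring of C4, C5, C2 and N8, with a double bond between C2 and N8. In this ring C2 carries a trifluoromethyl group, C5 is a methylene carbon, and C4 carries one hydrogen and the varied group. The right-hand side of each reaction is an open chain with the atom sequence C4, N8, C2, C5, ending in a methylene end at C5. The same bond changes apply to both members. The C5-C4 bond breaks, which opens the ring. N8-C4 rises to a double bond, C5-C2 rises to a double bond, and C2-N8 drops to a single bond. The varied group stands directly on an atom whose bonds change, and it does so on both sides: on the left-hand side C4 is the ring carbon at one end of the bond that breaks, and on the right-hand side C4 is the carbon of the double bond to N8. In the propanoyl member the carbonyl carbon is the atom bound to C4, with the carbonyl oxygen and the ethyl chain beyond it. In the 4-nitrophenyl member a carbon of the benzene ring is bound to C4, and the nitro group stands further off, on the ring carbon opposite that one.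

The same structures, those optimised in the gas phase, are used in both media; both reaction energies are defined alike: the difference between the reactant and the product, each at its lowest located minimum, with the left-hand side subtracted; what is compared throughout is the electronic reaction energy at B3LYP-D3(BJ)/def2-SVP; two reaction energies within 1.0 kcal/mol of each other are too close to call; otherwise the more negative one is named as the lower. The propanoyl member has a reaction energy of -10.0 kcal/mol in the gas phase, the 4-nitrophenyl member one of -14.4 kcal/mol; the two differ by 4.4 kcal/mol, with the 4-nitrophenyl member the lower. The propanoyl member's reaction energy in a conductor-like polarizable continuum model of toluene amounts to -9.2 kcal/mol, the 4-nitrophenyl member's to -13.3 kcal/mol; the 4-nitrophenyl member's reaction energy is the lower of the two, by 4.1 kcal/mol. The difference, the 4-nitrophenyl member's reaction energy less the propanoyl member's, is what a formal exchange would cost or give: the 4-nitrophenyl member's reaction forwards together with the propanoyl member's backwards. As the medium changes, the propanoyl member's reaction energy shifts by +0.8 kcal/mol, the 4-nitrophenyl member's by +1.1 kcal/mol; that takes the difference from -4.4 kcal/mol to -4.1 kcal/mol: a change of 0.3 kcal/mol. For 313 pairs from 264 reactions of the class, the median shift of a reaction energy is 0.5 kcal/mol in size, the median change of a difference 0.2 kcal/mol; eight in ten differences change by 0.5 kcal/mol or less; 232 pairs can be ranked in the gas phase, and in the conductor-like model of toluene the ranking is unchanged in 225, reversed in none and lost, as too close, in 7; this pair is part of that count. For a pair of the class that was not counted, estimate the difference in the conductor-like model of toluene by the one in the gas phase; eight times out of ten the two lie within 0.5 kcal/mol; of the 232 ranked pairs the ranking survives in 225; the 0.2 kcal/mol of a difference compares with 0.5 kcal/mol for a reaction energy on its own: at least double; the accuracy of the continuum model is not what these counts test. The rule, applied to this pair, misses by 0.3 kcal/mol, within the 0.5 kcal/mol allowed; and the 4-nitrophenyl member keeps the lower reaction energy from the gas phase to the conductor-like model of toluene.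

How often such an estimate holds was counted on some computed cases of the class; for further cases it may hold less often.

With the geometries unchanged, a better level, ωB97M-V/def2-TZVP, gives gas-phase reaction energies of -4.0 kcal/mol for the propanoyl member and -7.4 kcal/mol for the 4-nitrophenyl member.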